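The bonds to make and break, by label, start from this drawing: `C/[CH:9]=[CH:1]/[CH:3]=[CH2:8].N#C[C:4]#[C:2]C#N>>C[C@H:9]1[CH:1]=[CH:3][CH2:8][C:4](C#N)=[C:2]1C#N`. The step drawn here, read from left to right, is a Diels-Alder reaction with an alkyne as the dienophile.

Two bonds form: C8-C4 and C9-C2. No bond breaks outright; what goes are multiple bonds, each of which keeps at least a single bond between its atoms. C1-C9 drops to a single bond, and so does C8-C3. C4-C2 drops from a triple to a double bond. C3-C1 rises to a double bond.

Left side, two molecules. The diene `[CH2:8]=[CH:3]/[CH:1]=[CH:9]/C` is an open chain whose four reacting carbons run C9, C1, C3, C8, with its C1-C9 double bond drawn E. The alkyne `N#C[C:4]#[C:2]C#N` has its triple bond between C4 and C2.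

Right side, one molecule. `C[C@H:9]1[CH:1]=[CH:3][CH2:8][C:4](C#N)=[C:2]1C#N` is a six-membered ring made of C9, C1, C3, C8, C4 and C2, with two double bonds in it.

Now the substituents at the reacting atoms. The two ends of the diene differ: C9 carries a methyl group and one hydrogen, while C8 is a bare methylene end that stays in the ring as a methylene. Each alkyne carbon, C4 and C2, carries one cyano group. C9 is a stereocentre in the product, drawn with one definite configuration.

Everything here is at B3LYP-D3(BJ)/def2-SVP in the gas phase, the geometries and harmonic frequencies too; each reaction energy is the difference between the separate, relaxed molecules of the two sides: what the product side has, less what the reactant side has; the class is one in which two molecules become one. This step's reaction energy: -65.2 kcal/mol in electronic energy, -60.5 kcal/mol with zero-point energy; the correction is +4.7 kcal/mol. The correction is a change in zero-point energy, the energy that every vibration keeps even at absolute zero: one molecule made from two has more vibrations than the two had together. Leaving the class aside and counting all 22,029 computed steps in which two molecules become one, none larger than 28 non-hydrogen atoms, the median correction is +4.5 kcal/mol, four in five from +3.4 kcal/mol to +5.6 kcal/mol; for a step whose class is not counted, that gives: electronic reaction energy plus 4.5 kcal/mol, margin 1.1 kcal/mol. That margin comes from the classes counted, most of them cycloadditions, and holds less often outside them. Among 121 counted steps of this class the median correction is +4.5 kcal/mol; +3.7 kcal/mol to +5.2 kcal/mol holds four in five; the step told here stands inside that range. The class's rule gives a further step's reaction energy with zero-point energy as its electronic reaction energy plus 4.5 kcal/mol, give or take 0.8 kcal/mol (how far that range reaches from its median); the two margins come from how far the corrections scatter; the error of the level itself is in neither. This step by the coarser rule: -60.7 kcal/mol, against -60.5 kcal/mol from the calculation, a gap of 0.2 kcal/mol, inside that rule's margin of 1.1 kcal/mol. With the class's median instead, -65.2 kcal/mol plus 4.5 kcal/mol makes -60.7 kcal/mol, 0.2 kcal/mol away from the computed -60.5 kcal/mol, inside the class's margin of 0.8 kcal/mol; the two estimates are equally close.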